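`O=[C:1]1C[CH:6]=[CH:4][NH:7]1`

A carbonyl oxygen sits on C1, and C1 has the nitrogen N7 as one ring neighbour and a methylene group as the other. N7 bears one hydrogen and is bonded to C4. C4 and C6 each bear one hydrogen and are joined by a double bond, and C6 closes the ring to the methylene carbon. No other group stands on these atoms, and no atom carries a formal charge. The molecule is the five-membered lactam `O=[C:1]1C[CH:6]=[CH:4][NH:7]1`, and it is the only reactant. The step as drawn is `O=[C:1]1C[CH:6]=[CH:4][NH:7]1>>[H]/[N:7]=[CH:4]/[C@H:6]1C[C:1]1=O`. The steps of its class are taken from two public data sets and computed anew: those in which the same pattern of bonds between the same elements forms, breaks and changes in order.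

Which bonds change between the labelled atoms? C1-C6 forms across the methylene carbon, which is bonded to both of these atoms as drawn. C1-N7 breaks, and this opens the lactam at its amide bond. C4-N7 rises to a double bond. C6-C4 drops to a single bond. No hydrogen changes its atom in this step.

What is new in the product `[H]/[N:7]=[CH:4]/[C@H:6]1C[C:1]1=O`? It holds a cyclopropanone ring of three carbons: C1, which keeps its carbonyl oxygen, C6 and the methylene carbon. C6 is now a stereocentre and bears its hydrogen and, outside the ring, C4. C4 and N7 make up an imine, with one hydrogen on each atom.

What shape do the reacting atoms take between the two ends? At the saddle point C1, C6, C4 and N7 form a ring of four atoms.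

Counted from the minimum at the reactant end of the path: electronic energies, gas phase, geometries from B3LYP-D3(BJ)/def2-SVP throughout.

This step's barrier reads 70.8 kcal/mol at B3LYP/def2-SVP and 70.8 kcal/mol at B3LYP-D3(BJ)/def2-SVP, a move by 0.0 kcal/mol. For that change the class's median is -0.1 kcal/mol over 196 steps computed alike; eight of ten lie between -1.3 kcal/mol and +0.7 kcal/mol; this step lies inside that span. Between B3LYP/def2-SVP and B3LYP-D3(BJ)/def2-SVP the class's median move is small, -0.1 kcal/mol: on a next step of this class computed alike it is the allowance that counts: 1.2 kcal/mol around the barrier at B3LYP/def2-SVP with the median added, as in eight of ten or more of these steps. For this step the sum is 70.7 kcal/mol and the barrier at B3LYP-D3(BJ)/def2-SVP 70.8 kcal/mol: 0.1 kcal/mol apart, within the allowance; with nothing added the two barriers lie 0.0 kcal/mol apart; this step is one of the 196 steps counted.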